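`CC[S:1][O:4][CH2:8][C:3]#[C:6]COC(C)=O`

Making C6-S1 and breaking C8-O4: what do these two changes do to the structures in `CC[S:1][O:4][CH2:8][C:3]#[C:6]COC(C)=O>>CC[S@@:1](=[O:4])[C:6](COC(C)=O)=[C:3]=[CH2:8]`?

As drawn, from left to right, this step is a [2,3]-sigmatropic rearrangement of a propargylic sulfenate to an allenyl sulfoxide.

The reactant is an open chain. S1 carries an ethyl group and a single bond to O4, and O4 is bonded to the methylene carbon C8. C8 is bonded to C3, and C3 is joined to C6 by a triple bond. C6 bears a methylene group whose oxygen belongs to an acetate ester. The product is an allene with a sulfoxide sulfur on it. The new C6-S1 bond joins the sulfur to the alkyne carbon that bears the ester-carrying methylene group. The C8-O4 bond is lost, and O4 is then bonded to S1 alone. O4-S1 rises to a double bond. In the product, the sulfur carries the ethyl group, O4 and C6, and it is drawn with one defined configuration. C3-C8 rises to a double bond, and C6-C3 drops to a double bond. C3 is the central carbon of the allene, and C8 is its methylene end. At the transition state, S1, O4, C8, C3 and C6 form a ring of five atoms.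

By reaction energy is meant the difference between the reactant and the product, each at its lowest located minimum; both levels are run on one set of geometries, from B3LYP-D3(BJ)/def2-SVP; the comparison is of electronic energies in the gas phase. At M06-2X/def2-TZVP this step's reaction energy is -3.3 kcal/mol; at ωB97M-V/def2-TZVP it is -6.2 kcal/mol: the reaction energy shifts by -2.9 kcal/mol. For this class (138 counted steps), the median shift is -2.6 kcal/mol and eight of ten fall between -3.4 kcal/mol and -1.9 kcal/mol; this step is among those counted and lies inside that span. Given a further step of the class, the estimate of the reaction energy at ωB97M-V/def2-TZVP is the value at M06-2X/def2-TZVP less 2.6 kcal/mol, usually to within 0.8 kcal/mol, as far as that span reaches from the median; such a margin covers the move from one level to the other and says nothing of the error left at the second. This step by the rule: -3.3 kcal/mol less 2.6 kcal/mol comes to -5.9 kcal/mol; the value computed at ωB97M-V/def2-TZVP is -6.2 kcal/mol; the two values lie 0.3 kcal/mol apart, inside the margin; taken over unchanged, the value at M06-2X/def2-TZVP would lie 2.9 kcal/mol from the one at ωB97M-V/def2-TZVP.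

How often such an estimate holds was counted on some computed cases of the class; for further cases it may hold less often.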